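Put yourself where the forecaster stood. It could see the structures, the bonds that change, the level, the medium and the question asked. It could see no number from the calculation. Here is the reaction as drawn: `FC(F)(F)[C:9]1=[C:3](Cc2ccccc2)[C:5](=[O:6])[C:4](=[O:7])[O:1]1>>[O+:7]#[C-:4].FC(F)(F)[C:9](=[O:1])[C:3](Cc1ccccc1)=[C:5]=[O:6]`. As drawn, from left to right, this step is a loss of carbon monoxide from a furan-2,3-dione to an alpha-oxoketene.

What can you read off the drawing? The reactant is a five-membered ring. Walk around it and you meet O1, C4, C5, C3 and C9, and then O1 again. C9 carries the trifluoromethyl group and has a double bond to C3, which carries the benzyl group. C5 and C4 are both carbonyl carbons, with O6 on C5 and O7 on C4. On the right of the arrow, C4 and O7 stand alone as carbon monoxide. Two bonds break, O1-C4 and C4-C5. In the open chain that remains, O1-C9 rises to a double bond, C3-C9 drops to a single bond and C5-C3 rises to a double bond, while in the departing carbon monoxide C4-O7 rises to a triple bond.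

How would you reason from there? The forecaster pictured a cyclic flow of electrons. The lone pair of O1 would push into the new double bond to C9. The C3-C9 double bond would shift toward C5, and the electrons of C4-C5 would stay on C4 as the lone pair of carbon monoxide. The forecaster reasoned that the trifluoromethyl group would weaken the donating ability of O1 and would push the barrier up slightly. The benzyl group should be a spectator, offering only mild stabilization. The very stable diatomic product should provide a strong pull, and the forecaster concluded that the transition state would sit around the middle of the path. The forecaster reasoned that the loss of O1-C4 would start the electron flow. C4-C5 would have to rehybridize partly before it could release, so the forecaster expected it to be the less stretched of the two. The forecaster guessed a figure for the barrier and a length for each breaking bond.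

Now to the calculation. How high is the climb? Barriers are counted from the reactant at its lowest located minimum; unless something else is named they are given in electronic energy, in the gas phase, at ωB97M-V/def2-TZVP//B3LYP-D3(BJ)/def2-SVP. Between the two sides of the reaction the calculation sets a reaction energy of 12.0 kcal/mol in electronic energy between the separate, relaxed molecules of the two sides at ωB97M-V/def2-TZVP//B3LYP-D3(BJ)/def2-SVP in the gas phase. The saddle point on the path carries a single imaginary frequency of 237i cm-1. With the saddle point and the minima on both sides kept as optimised at B3LYP-D3(BJ)/def2-SVP, the barrier in electronic energy above the reactant at its lowest located minimum in the gas phase comes to 30.1 kcal/mol at B3LYP-D3(BJ)/def2-SVP, 29.9 kcal/mol at B3LYP/6-31G(d), 26.4 kcal/mol at B3LYP-D3(BJ)/def2-TZVP, 30.7 kcal/mol at ωB97X-D/6-311+G(d,p) and 29.8 kcal/mol at ωB97M-V/def2-TZVP. On the height of the climb, the blind forecast of 29.0 kcal/mol for the barrier in electronic energy above the reactant at its lowest located minimum at ωB97M-V/def2-TZVP//B3LYP-D3(BJ)/def2-SVP in the gas phase came out 0.8 kcal/mol too low, which counts as a hit.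

What does a surrounding medium do to that climb? Going from the gas phase to the SMD (solvation model based on density) continuum model of toluene at B3LYP-D3(BJ)/def2-SVP, in electronic energy, raises the barrier, counted from the reactant at its lowest located minimum, by 1.9 kcal/mol. With a second solvent, going from the gas phase to the SMD (solvation model based on density) continuum model of acetonitrile at B3LYP-D3(BJ)/def2-SVP, in electronic energy, raises the barrier, counted from the reactant at its lowest located minimum, by 2.6 kcal/mol.

Turn next to the geometry, and start with the carbon-oxygen bond: the optimised structures have O1-C4 measuring 1.39 Å at the reactant end of the path and O1-C4 measuring 2.13 Å at the transition state. The forecast of 1.98 Å for O1-C4 came out 0.15 Å too short, which counts as a hit. Now the carbon-carbon bond, where you find C4-C5 measuring 1.55 Å at the reactant end of the path and C4-C5 measuring 2.07 Å at the transition state. The forecast of 1.80 Å for C4-C5 came out 0.27 Å too short.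

What happens to the electrons on the way to the saddle point? The charges are IAO charges and the bond orders are of Wiberg's kind, in the IAO basis, at B3LYP-D3(BJ)/def2-SVP. Look at C4, the atom that departs: you see C4 with a charge of 0.47 e at the reactant end of the path and C4 with a charge of 0.29 e at the transition state. Its neighbour in the ring offers O1 with a charge of -0.30 e at the reactant end of the path and O1 with a charge of -0.39 e at the transition state.

And the bonds themselves? The two that break stand at O1-C4 with a bond order of 0.20 and C4-C5 with a bond order of 0.36. Around the ring you read O1-C9 with a bond order of 1.63, C5-C3 with a bond order of 1.40 and C3-C9 with a bond order of 1.22. For the oxygen that departs with C4 there is C4-O7 with a bond order of 2.43.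

What moves in the imaginary mode? Of the stretching of the two breaking bonds in the imaginary mode, O1-C4 makes up 33%, and of the stretching of the two breaking bonds in the imaginary mode, C4-C5 makes up 67%. Follow the whole path and you get this: the path has a single stage, and along the path O1-C4 changes before C4-C5.

How far have the breaking bonds come at the saddle point? O1-C4 has made 80% of its change in bond order at the transition state, and C4-C5 has made 58% of its change in bond order. The two breaking bonds have made 69% of their change in bond order on average. As for the look of the saddle point, the blind forecast that the transition state would be central does not hold: this is a late transition state.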